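Reading the groups at the reacting atoms off the drawing: a fluorine on one end of the ketene and an ethoxy group on one carbon of the alkene, in `O=[C:6]=[CH:3]F.CCO[CH:5]=[CH2:1]>>CCO[C@@H:5]1[C:6](=O)[C@@H:3](F)[CH2:1]1`.

As drawn, from left to right, this step is a [2+2] cycloaddition of a ketene with an alkene to a cyclobutanone.

The left side holds two molecules. In fluoroketene, `O=[C:6]=[CH:3]F`, C3 carries the fluorine and one hydrogen, and C6 is the central carbon, the one double-bonded to oxygen. In ethyl vinyl ether, `CCO[CH:5]=[CH2:1]`, C5 carries the ethoxy group and one hydrogen, and C1 is the methylene end. The right side holds a single molecule with a four-membered ring: `CCO[C@H:5]1[CH2:1][C@H:3](F)[C:6]1=O`. Two bonds are new in it: C3-C1 joins the fluorine-bearing carbon of the ketene to the methylene end, and C6-C5 joins the central carbon of the ketene to the ethoxy-bearing carbon. C3-C6 drops to a single bond, and C5-C1 drops to a single bond. C3 and C5, the two ring carbons bonded to C6, are stereocentres in the product as drawn, one bearing the fluorine and the other the ethoxy group.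

Geometries, harmonic frequencies and energies are all computed at B3LYP-D3(BJ)/def2-SVP in the gas phase; in this class two molecules become one; each reaction energy is the difference between the separate, relaxed molecules of the two sides: what the product side has, less what the reactant side has.

This step's reaction energy: -34.4 kcal/mol in electronic energy, -30.8 kcal/mol with zero-point energy; the correction is +3.6 kcal/mol.

The correction is a change in zero-point energy, the energy that every vibration keeps even at absolute zero: where two molecules join, part of their translation and rotation turns into new vibrations, which add to the product side's zero-point energy.

For the 22,029 computed steps of whatever class in which two molecules become one, the largest with 28 non-hydrogen atoms, the median correction is +4.5 kcal/mol, four in five from +3.4 kcal/mol to +5.6 kcal/mol; a step of an unknown class can go by this: add 4.5 kcal/mol to its electronic reaction energy, give or take 1.1 kcal/mol. That margin comes from the classes counted, most of them cycloadditions, and holds less often outside them.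

Set apart as this class, 85 counted steps show a median correction of +4.1 kcal/mol, with +3.5 kcal/mol to +5.0 kcal/mol for four in five; the step told here stands inside that range.

For a further step of the class: add 4.1 kcal/mol to its electronic reaction energy to obtain the one with zero-point energy; margin 0.9 kcal/mol, that range's farthest reach from its median; the margins told here describe the correction's spread, not the reaction energy's accuracy.

For this step the count of molecules alone leads to -29.9 kcal/mol, the calculation to -30.8 kcal/mol: a gap of 0.9 kcal/mol, inside the count's margin of 1.1 kcal/mol.

By the class's rule the estimate is -34.4 kcal/mol plus 4.1 kcal/mol, or -30.3 kcal/mol: a gap of 0.5 kcal/mol to the computed -30.8 kcal/mol, inside that rule's margin of 0.9 kcal/mol; on this step the class's rule is the closer of the two.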